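The groups on and next to the reacting atoms can be read off the drawing of the step: `C/[N:7]=[N+:9](\C)[N-:3]C(=O)C(F)(F)F.C[C:2]#[CH:6]>>C[N:7]1[N:9](C)[N:3](C(=O)C(F)(F)F)[CH:6]=[C:2]1C`.

As drawn, from left to right, this step is a 1,3-dipolar cycloaddition of an azimine to an alkyne.

The azimine is a chain of three nitrogen atoms. Its terminal atom N7 carries a methyl group and is double-bonded to the central N9, which carries a further methyl group and the formal positive charge. The opposite terminal atom, N3, carries the formal negative charge and a trifluoroacetyl group, whose carbonyl carbon is bonded directly to N3. The alkyne is propyne: C2 carries a methyl group, C6 carries a hydrogen, and the two share a triple bond. The new bond N7-C2 joins the methyl-bearing nitrogen terminus to the methyl-bearing alkyne carbon. The new bond N3-C6 joins the acylated nitrogen to the alkyne carbon that bears the hydrogen. N7-N9 drops to a single bond, and C2-C6 is a double bond in the product. The product is neutral: a five-membered ring of three nitrogen atoms and two carbon atoms.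

Every structure stays as optimised in the gas phase; a solvent model changes the energy alone; the zero of every barrier is the separated molecules; barriers are told in electronic energy, at B3LYP-D3(BJ)/def2-SVP. This step's barrier stands at 13.5 kcal/mol in a conductor-like polarizable continuum model of acetonitrile and at 12.7 kcal/mol in the SMD (solvation model based on density) continuum model of acetonitrile, and the shift is -0.8 kcal/mol. Among the steps counted for the class, 418 in all, the shifts centre on a median of -1.0 kcal/mol, with eight of ten inside -1.5 kcal/mol to -0.5 kcal/mol; this step is one of the counted; it lies within that span. Should a further step of the class come up, the barrier in the conductor-like model of acetonitrile less 1.0 kcal/mol serves as the estimate of the one in the SMD model of acetonitrile, plus or minus 0.5 kcal/mol (so far does the span reach from its median); the margin is on the shift alone, not on how true either model is. On the present step 13.5 kcal/mol less 1.0 kcal/mol comes out at 12.5 kcal/mol; the barrier computed in the SMD model of acetonitrile is 12.7 kcal/mol; the gap, 0.2 kcal/mol, lies inside the margin; with nothing taken off the gap would be 0.8 kcal/mol.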